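Of the two paths from `C/[CH:1]=[CH:3]/[CH:7]=[CH:8]/C` and `c1cc(C[CH:4]=[O:5])co1`, the exo and the endo, which has the lower barrier, and in what do their transition states differ?

The answer starts from the drawn structures. The diene is an open chain of six carbons: a methyl group on C1, a double bond from C1 to C3, a single bond from C3 to C7, a double bond from C7 to C8, and another methyl group on C8. The aldehyde has C4 double-bonded to O5, and a methylene links C4 to a five-membered ring holding one oxygen atom. That ring stands outside the reaction as drawn.

The exo path is drawn as `C/[CH:1]=[CH:3]/[CH:7]=[CH:8]/C.c1cc(C[CH:4]=[O:5])co1>>C[C@H:1]1[CH:3]=[CH:7][C@@H:8](C)[O:5][C@@H:4]1Cc1ccoc1`. Two bonds form, C1-C4 and C8-O5, and they close a six-membered ring of C1, C3, C7, C8, O5 and C4. C3-C7 rises to a double bond. C1-C3, C7-C8 and C4-O5 each drop to a single bond.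

The endo path is drawn as `C/[CH:1]=[CH:3]/[CH:7]=[CH:8]/C.c1cc(C[CH:4]=[O:5])co1>>C[C@@H:1]1[CH:3]=[CH:7][C@H:8](C)[O:5][C@@H:4]1Cc1ccoc1`, with the same bonds forming. The fork therefore lies in the name: the exo path ends in `C[C@@H]1C=C[C@H](C)[C@@H](Cc2ccoc2)O1` and the endo path in `C[C@@H]1C=C[C@H](C)O[C@@H]1Cc1ccoc1`. These two products have their atoms joined in the same order and are stereoisomers.

What stays open can be put as questions. How long are C1-C4 and C8-O5 at each transition state? How high is each barrier? Where do the two transition states part?

Take the exo path to its saddle point. There the reacting atoms form a ring of six atoms, and the optimised structure has lengths of 2.06 Å for C1-C4 and 2.02 Å for C8-O5 at the exo transition state. The endo path also reaches a ring of six reacting atoms, and its optimised structure has lengths of 2.01 Å for C1-C4 and 2.05 Å for C8-O5 at the endo transition state.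

Both paths start from the same two molecules, and the barriers come next. The setting, unless another is named: electronic energy, ωB97M-V/def2-TZVP//B3LYP-D3(BJ)/def2-SVP, the gas phase, with a barrier measured from the separated molecules. In the calculation, from the exo path to the endo path the barrier in electronic energy above the separated molecules at ωB97M-V/def2-TZVP//B3LYP-D3(BJ)/def2-SVP in the gas phase goes down by 1.8 kcal/mol, from 23.4 kcal/mol to 21.6 kcal/mol. The verdict on the fork is that the endo path is favoured over the exo path, of the paths computed.

What sets the two transition states apart? The bonds need a measure before that can be asked. Bond orders are Wiberg bond orders in the IAO basis, at B3LYP-D3(BJ)/def2-SVP. On position along the path, the transition state is central in both paths. The two paths are about the same in the C8-O5 distance, the share of its change in bond order that C1-C4 has made and the share of its change in bond order that C8-O5 has made, all at the transition state. The distance left to look at is the one between the diene end and the carbonyl carbon, and here C1-C4 at the endo transition state, 2.01 Å, is shorter than that bond at the exo transition state, 2.06 Å.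

Each path ends in its own stereoisomer, and for these two end points the reaction energy in electronic energy between the separate, relaxed molecules of the two sides at ωB97M-V/def2-TZVP//B3LYP-D3(BJ)/def2-SVP in the gas phase on the endo path, -28.0 kcal/mol, is lower than that on the exo path, -26.8 kcal/mol.

The level used for the geometries has barriers of its own, and there the barrier in electronic energy above the separated molecules at B3LYP-D3(BJ)/def2-SVP in the gas phase on the endo path, 16.5 kcal/mol, is lower than that on the exo path, 18.3 kcal/mol.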